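`Fc1ccc([N+:4](=[CH2:1])[CH-:8]/[CH:3]=[CH:2]\[CH3:5])cc1`

H5-C1 has to form and H5-C5 has to break in `Fc1ccc([N+:4](=[CH2:1])[CH-:8]/[CH:3]=[CH:2]\[CH3:5])cc1>>Fc1ccc([N:4]([CH3:1])/[CH:8]=[CH:3]\[CH:2]=[CH2:5])cc1`. As drawn, from left to right, this step is a [1,6] shift of hydrogen from a methyl group, cis to the dipole on the far carbon of the vinyl group, to the methylene end of a vinyl azomethine ylide, giving an N-methyl-1-aminodiene. I take the left side atom by atom. C5 is a methyl carbon, and H5 is one of its three hydrogens. C5 is bonded to C2. C2 carries a double bond to C3. C3 is bonded to C8, and C8 is bonded to N4. C8 bears a formal minus charge. N4 bears a formal plus charge and a double bond to C1, the methylene carbon. The fluorophenyl ring hangs on N4. Now the right side. C1 is a methyl carbon, and H5 is one of its three hydrogens. C5 is a terminal methylene carbon. Both formal charges are gone. I write down the drawn changes one by one. N4-C1 drops to a single bond. C2-C3 drops to a single bond. C3-C8 rises to a double bond. C5-C2 rises to a double bond. The fluorophenyl ring is drawn alike on both sides, and I leave it alone. That settles the bookkeeping.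

I need two conventions now. Unless the sentence names something else, read every energy as electronic energy at B3LYP-D3(BJ)/def2-SVP in the gas phase and every barrier as measured from the minimum at the reactant end of the path. Bond orders are Wiberg bond orders in the IAO basis.

I begin with H5 and its two carbons, C5 and C1. 2% into the stretch of the path in which the bonds change, the electronic energy at B3LYP-D3(BJ)/def2-SVP in the gas phase stands at 0.9 kcal/mol above the minimum at the reactant end of the path; H5-C1 is 1.92 Å long (bond order 0.11), H5-C5 is 1.13 Å long (0.84). Now the saddle point of the path. Where does the transition state lie? The transition state comes at 32% of the stretch of the path in which the bonds change. How high does it stand? The calculation gives a 2.7 kcal/mol barrier in electronic energy above the minimum at the reactant end of the path at B3LYP-D3(BJ)/def2-SVP in the gas phase. I set a 5.1 kcal/mol barrier in electronic energy above the minimum at the reactant end of the path at ωB97M-V/def2-TZVP//B3LYP-D3(BJ)/def2-SVP in the gas phase right beside it. How far have the two bonds that form and break come there? The two forming and breaking bonds have made 29% of their change in bond order at the transition state, on average: by that measure (under 40% early, over 60% late) it is early; where it lies on the way, in per cent of the stretch, is another measure. The path has a single stage.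

I go on to H5 and C1 again, with C5 in view. 74% into the stretch of the path in which the bonds change, the electronic energy at B3LYP-D3(BJ)/def2-SVP in the gas phase stands at 16.5 kcal/mol below the minimum at the reactant end of the path; H5-C1 is 1.11 Å long (bond order 0.86), H5-C5 is 1.82 Å long (0.08). The path goes on beyond the point at 74% of that stretch: the energy there is still 8.6 kcal/mol above the minimum at the product end of the path. The whole step has a reaction energy of -25.1 kcal/mol in electronic energy between the minima at the two ends of the path at B3LYP-D3(BJ)/def2-SVP in the gas phase.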